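`C[c:9]1[n:2][n:8][cH:7][n:11][n:5]1.C[C:4]#[C:6]Br>>C[C@:9]12[N:2]=[N:8][C@H:7]([N:11]=[N:5]1)[C:4](C)=[C:6]2Br`

`C[c:9]1[n:2][n:8][cH:7][n:11][n:5]1.CC[C:6]#[C:4]C>>CC[C:6]1=[C:4](C)[C@H:7]2[N:8]=[N:2][C@:9]1(C)[N:5]=[N:11]2`

Read from left to right, both reactions drawn here are of one class: each is a Diels-Alder reaction of an azine with an alkyne.

The one change between the two structures is the group on C6 of the alkyne: the bromo member has a bromine atom there, the ethyl member an ethyl group. In both members the other alkyne carbon, C4, bears a methyl group. Both members share the azine, a six-membered ring of four nitrogens and two carbons, with a methyl group on C9 and a hydrogen on C7. Two new bonds form, C9-C6 and C7-C4, and no bond breaks as drawn. The changed group stands directly on C6, an atom that takes on a new bond, and its partner in that bond, C9, is the ring carbon with the methyl group. Inside the ring, C9-N2, C9-N5, N8-C7 and N11-C7 each drop to a single bond, while N2-N8 and N5-N11 each rise to a double bond. C6-C4 is a triple bond in the alkyne and a double bond in the product. Each product is bicyclic: C9 and C7 are the bridgeheads, linked by three two-atom bridges, the pair N2 and N8, the pair N5 and N11, and the pair C4 and C6.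

Each structure is the one optimised in the gas phase, with the solvent model added by a single-point calculation; for either member a barrier is the height above the separated molecules; at 1.0 kcal/mol or less a gap counts as too close to call; electronic energy and the level B3LYP-D3(BJ)/def2-SVP apply to every barrier here.

In the gas phase the barrier is 15.9 kcal/mol for the bromo member and 15.0 kcal/mol for the ethyl member; with 0.9 kcal/mol between the two, the barriers are too close to call.

In a conductor-like polarizable continuum model of acetonitrile one finds a barrier of 16.3 kcal/mol for the bromo member and of 14.6 kcal/mol for the ethyl member; the gap is 1.7 kcal/mol, and the lower barrier is the ethyl member's.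

The bromo member's barrier moves by +0.4 kcal/mol from the gas phase to the conductor-like model of acetonitrile, the ethyl member's by -0.4 kcal/mol; the ethyl member's barrier less the bromo member's makes a gap of -0.9 kcal/mol before the change and of -1.7 kcal/mol after, a move of 0.8 kcal/mol.

With 150 pairs of 119 reactions of this class counted, the sizes of the moves have these medians: 0.3 kcal/mol for a barrier, 0.4 kcal/mol for a gap; for eight of ten gaps the move is 0.9 kcal/mol or less; 74 of the pairs have a gap that is called in the gas phase: in the conductor-like model of acetonitrile the order is kept in 52 of these, turned round in 1 and too close to call in 21; this pair is among those counted.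

With a further pair of the class in view, the estimate of the gap in the conductor-like model of acetonitrile is the gap in the gas phase, to within 0.9 kcal/mol in eight cases of ten; a barrier by itself moves by 0.3 kcal/mol in the median, no further than a gap (0.4 kcal/mol); how true the continuum model is lies outside these numbers.

Here the gap moves by 0.8 kcal/mol, which is within the allowance of 0.9 kcal/mol; and an order that cannot be called in the gas phase is called in the conductor-like model of acetonitrile: the lower barrier is the ethyl member's.

How often such an estimate holds was counted on some computed cases of the class; for further cases it may hold less often.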